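Given the step `COC[N:5]=[N+:2]=[N-:6].COC[C:3](C)=[CH2:7]>>COC[N:5]1[N:2]=[N:6][C@@:3](C)(COC)[CH2:7]1`, how high is the barrier, how long are the forming bonds at the transition state, and how far along the path does that transition state lie?

On seeing the structures the forecaster thought that neither molecule was activated. It reasoned that the frontier orbital gap should be large. It expected a barrier typical of an unactivated pair of this kind.

The step drawn here, read from left to right, is a 1,3-dipolar cycloaddition of an azide to an alkene. Partner A is `COC[N:5]=[N+:2]=[N-:6]`, which bears N2, N5 and N6, and partner B is `[CH2:7]=[C:3](C)COC`, which bears C3 and C7. N5 bears the methoxymethyl group of partner A, N2 stands in the middle of the azide chain, and N6 is its terminal nitrogen. C7 is the methylene end of partner B, and C3 bears a methyl and a methoxymethyl group. Two bonds form, N5-C7 and N6-C3, and the ring drawn in the product has five atoms: N5, N2, N6, C3 and C7. N5-N2 and C7-C3, both drawn double on the left, drop to single bonds.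

The forecaster reasoned that the two groups on C3 would hinder the approach to that carbon. It expected N6-C3 to be the longer forming bond at the transition state and N5-C7 the shorter one. The forecaster pictured long forming bonds and an azide not yet much bent at that point. It judged the reaction to be quite exothermic, and it concluded that the transition state should be central.

Now to the calculated path. The path runs in one stage, and the saddle point on it has a single imaginary frequency of 361i cm-1. For the energies, here the level is ωB97M-V/def2-TZVP//B3LYP-D3(BJ)/def2-SVP in the gas phase, energies are told in electronic energy and a barrier is measured from the separated molecules, save where something else is named. Between the two ends of the step lies a reaction energy of -34.4 kcal/mol at ωB97M-V/def2-TZVP//B3LYP-D3(BJ)/def2-SVP in the gas phase, in electronic energy, between the separate, relaxed molecules of the two sides. One figure for the climb is a barrier of 14.4 kcal/mol at B3LYP-D3(BJ)/def2-SVP in the gas phase, in electronic energy, above the separated molecules. The barrier asked about comes to a barrier of 20.9 kcal/mol at ωB97M-V/def2-TZVP//B3LYP-D3(BJ)/def2-SVP in the gas phase, in electronic energy, above the separated molecules. The blind forecast of 22.0 kcal/mol for the barrier in electronic energy above the separated molecules at ωB97M-V/def2-TZVP//B3LYP-D3(BJ)/def2-SVP in the gas phase turned out 1.1 kcal/mol too high, which counts as a hit.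

Geometry comes next, and the optimised saddle point has an N5-C7 distance of 2.15 Å at the transition state. The forecast of 2.12 Å for N5-C7 turned out 0.03 Å too short, which counts as a hit. The other new bond shows an N6-C3 distance of 2.16 Å. The forecast of 2.32 Å for N6-C3 turned out 0.16 Å too long. Side by side, N5-C7 at the transition state, 2.15 Å, and N6-C3, 2.16 Å, are about the same. The ring at the product end of the path has an N5-C7 distance of 1.46 Å at the product end of the path and an N6-C3 distance of 1.50 Å.

Reshaping the two partners for the saddle point has a price, and the electronic distortion energy of partner A at B3LYP-D3(BJ)/def2-SVP in the gas phase, 21.8 kcal/mol, is larger than that of partner B, 7.9 kcal/mol. Set against that cost is an electronic interaction energy of -15.4 kcal/mol between the two distorted partners at the transition state at B3LYP-D3(BJ)/def2-SVP in the gas phase.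

For the bonds themselves, bond orders are Wiberg bond orders in the IAO basis and charges are IAO charges, at B3LYP-D3(BJ)/def2-SVP. Of the two new contacts, the bond order of N5-C7 at the transition state, 0.33, and that of N6-C3, 0.33, are about the same. Among the bonds drawn double in the two starting molecules, the saddle point has an N5-N2 bond order of 1.41 at the transition state, a C7-C3 bond order of 1.52 and an N2-N6 bond order of 2.10. In the motion across the saddle point, N5-C7 makes up 43% of the stretching of the two forming bonds in the imaginary mode, and N6-C3 makes up 57% of the stretching of the two forming bonds in the imaginary mode. The calculation assigns the two forming bonds a synchronicity of 0.98 at the transition state.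

How far have these bonds come? N5-C7 has covered 34% of the way to its product bond order at the transition state, and N6-C3 has covered 35% of the way to its product bond order. The two forming bonds have made 34% of their change in bond order on average. The blind forecast that the transition state would be central does not hold: the transition state is early.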